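`[Cl:4][C:3][Cl:9].CCOC[C:7]#[CH:2]`

Which bonds have to be made and broken among C3, C2 and C7 in `[Cl:4][C:3][Cl:9].CCOC[C:7]#[CH:2]>>CCOC[C:7]1=[CH:2][C@@:3]1([Cl:4])[Cl:9]`?

As drawn, from left to right, this step is an addition of a singlet carbene to an alkyne (a cyclopropene forms).

What are the two molecules on the left? One is dichlorocarbene, `[Cl:4][C:3][Cl:9]`, whose C3 carries Cl4 and Cl9 and nothing else. The other is an alkyne, `[CH:2]#[C:7]COCC`, with a triple bond between C2 and C7: C2 is the terminal carbon and bears a hydrogen, and C7 bears a methylene group joined to the oxygen of an ethyl ether.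

What stands on the right? One molecule, `CCOC[C:7]1=[CH:2][C:3]1([Cl:4])[Cl:9]`, a cyclopropene whose three-membered ring consists of C2, C3 and C7.

Which bonds are new and which are gone? C3-C2 and C3-C7 are new, and no bond is drawn as gone. C2-C7 is drawn triple on the left and double on the right. C3 now has four neighbours: C2, C7, Cl4 and Cl9.

The energies are electronic, in the gas phase; both levels are run on one set of geometries, from B3LYP-D3(BJ)/def2-SVP; each reaction energy is taken between the separate, relaxed molecules of the two sides.

This step's reaction energy reads -66.8 kcal/mol at B3LYP/def2-SVP and -73.2 kcal/mol at B3LYP-D3(BJ)/def2-SVP, a shift of -6.4 kcal/mol.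

Over 239 counted steps of this class, shifts run from -7.8 kcal/mol to -3.3 kcal/mol in eight cases of ten, with a median of -4.7 kcal/mol; this step is among those counted and lies inside that span.

Given a further step of the class, the reaction energy at B3LYP-D3(BJ)/def2-SVP is estimated as the one at B3LYP/def2-SVP less 4.7 kcal/mol, allowing 3.1 kcal/mol, that span's farthest reach from its median; the margin tells how well the one level can stand in for the other in this class, not how accurate either is.

On this step: -66.8 kcal/mol less 4.7 kcal/mol gives -71.5 kcal/mol; at B3LYP-D3(BJ)/def2-SVP the calculation gives -73.2 kcal/mol, a gap of 1.7 kcal/mol, inside the margin. With the geometries unchanged, a better level, ωB97M-V/def2-TZVP, gives this step a reaction energy of -67.2 kcal/mol.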